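The question is how high the barrier of this step lies and what its transition state looks like, judged from the structures and then from the calculation. The forecaster could see the structures, the bonds that change, the level and the medium; it could see no number of the calculation. The drawing in front of it was `CO[CH:6]=[CH2:9].O=[N+]([O-])c1cccc([C:3](=[O:5])[O:1][OH:2])c1>>CO[C@@H:6]1[CH2:9][O:2]1.O=[N+]([O-])c1cccc([C:3]([OH:5])=[O:1])c1`. The step drawn here, read from left to right, is an epoxidation of an alkene by a peracid (the Prilezhaev reaction). Here partner A is `[CH2:9]=[CH:6]OC`, which bears C6 and C9, and partner B is `[O:5]=[C:3]([O:1][OH:2])c1cccc([N+](=O)[O-])c1`, which bears O1, O2, C3, O5 and H2.

On the left, C3 carries O5 by a double bond and O1 by a single bond, and O1 is joined to O2, which bears H2. On the right, O2 is joined to both C6 and C9, the former H2 stands on O5, and O1 is drawn double to C3. The methoxy group stands on C6, C9 is the terminal methylene end, and a nitro group stands on the aromatic ring of partner B. So C9-O2, C6-O2 and H2-O5 form, while O2-H2 and O2-O1 break, and C9-C6 and C3-O5 drop to single bonds.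

From these structures the forecaster reasoned that the methoxy group would make partner A strongly nucleophilic. It reasoned that the nitro group would weaken the O2-O1 bond and make O2 a better electrophile. The forecaster concluded that the barrier above the complex of the two partners should be low. The forecaster expected a strongly exothermic step, and it reasoned that such a step should have an early transition state. It expected the polarised double bond to hold its largest electron density on C9, and it expected the electrophilic oxygen to approach that carbon. The forming C9-O2 bond should still be long at the saddle point. H2 should stay essentially bonded to O2, and the H2-O5 contact should still be no formed bond.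

Turn now to the optimised saddle point. Here the bond to the terminal carbon has a C9-O2 distance of 2.07 Å at the transition state. The forecast of 2.00 Å for C9-O2 proved 0.07 Å too short, which counts as a hit. On the side that receives the hydrogen, the structure has an H2-O5 distance of 1.70 Å. The forecast of 1.75 Å for H2-O5 proved 0.05 Å too long, which counts as a hit. The other carbon stands at a C6-O2 distance of 2.39 Å. The peroxide bond starts from an O2-O1 distance of 1.42 Å at the reactant end of the path and stands at an O2-O1 distance of 1.79 Å at the transition state. The bond that holds the hydrogen shows an O2-H2 distance of 0.99 Å at the reactant end of the path and an O2-H2 distance of 0.99 Å at the transition state.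

For the next question, how far each bond has come, by bond order is meant the Wiberg bond order in the IAO basis, by charge the IAO charge, at B3LYP-D3(BJ)/def2-SVP. C9-O2 has made 34% of its change in bond order at the transition state, while O2-O1 has made 43% of its change in bond order. C6-O2 has made 14% of its change in bond order, and H2-O5 has made 11% of its change in bond order. O2-H2 has made 3% of its change in bond order. Beyond these, the structure has a C9-C6 bond order of 1.51, an O1-C3 bond order of 1.30 and a C3-O5 bond order of 1.57. The several forming and breaking bonds have made 21% of their change in bond order on average. On the position of the saddle point along the path: the blind forecast that the transition state would be early holds: this is an early transition state.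

The path runs in two stages through a single transition state, with no minimum between them. In its course along the path H2-O5 lags behind C9-O2, and along the path O2-O1 changes before H2-O5. Along the path H2-O5 and O2-H2 change together. The motion across the saddle point comes with a single imaginary frequency of 410i cm-1; C9-O2 makes up 47% of the stretching of the several forming and breaking bonds in the imaginary mode. O2-O1 makes up 32% of the stretching of the several forming and breaking bonds in the imaginary mode.

Which way does charge travel between the partners? The frontier orbitals include the HOMO of partner A at -6.3 eV at B3LYP-D3(BJ)/def2-SVP and the LUMO of partner B at -3.0 eV at B3LYP-D3(BJ)/def2-SVP. The gap from the HOMO of partner A to the LUMO of partner B at B3LYP-D3(BJ)/def2-SVP, 3.3 eV, is smaller than the gap from the HOMO of partner B to the LUMO of partner A at B3LYP-D3(BJ)/def2-SVP, 8.9 eV. At the saddle point, partner A has given up 0.34 e of charge at the transition state, and partner B has taken up 0.34 e of charge at the transition state. The oxygen O1 appears as O1 with a charge of -0.16 e at the reactant end of the path and then as O1 with a charge of -0.32 e at the transition state.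

What remains is the energy of the step. Here the level is ωB97M-V/def2-TZVP//B3LYP-D3(BJ)/def2-SVP in the gas phase, energies are told in electronic energy and a barrier is measured from the complex of the two partners, save where something else is named. The two ends of the path stand apart by a -55.6 kcal/mol reaction energy at ωB97M-V/def2-TZVP//B3LYP-D3(BJ)/def2-SVP in the gas phase, in electronic energy, between the minima at the two ends of the path. The cost of reaching the saddle-point geometry falls unevenly on the partners: the electronic distortion energy of partner A at B3LYP-D3(BJ)/def2-SVP in the gas phase, 1.7 kcal/mol, is smaller than that of partner B, 23.3 kcal/mol. Against this stands an electronic interaction energy of -18.3 kcal/mol between the two distorted partners at the transition state at B3LYP-D3(BJ)/def2-SVP in the gas phase. The 1.7 kcal/mol of electronic energy to distort partner A, the 23.3 kcal/mol of electronic energy to distort partner B and the electronic interaction energy of -18.3 kcal/mol between them add up to the barrier of 6.7 kcal/mol in electronic energy above the separated molecules at B3LYP-D3(BJ)/def2-SVP in the gas phase. For the step itself, the calculation gives a 23.2 kcal/mol barrier at ωB97M-V/def2-TZVP//B3LYP-D3(BJ)/def2-SVP in the gas phase, in electronic energy, above the complex of the two partners. The blind forecast of 9.0 kcal/mol for the barrier in electronic energy above the complex of the two partners at ωB97M-V/def2-TZVP//B3LYP-D3(BJ)/def2-SVP in the gas phase proved 14.2 kcal/mol too low.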